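Which bonds of this ring ketone change in the step drawn, and what barrier does the step have?

Three methoxy groups and one ketone carbonyl sit on the reacting atoms of `CO[C:9]1=[C:6](OC)[C@H:2](OC)[C:7]1=O>>CO[C:9](/[C:6](OC)=[CH:2]/OC)=[C:7]=O`. As drawn, from left to right, this step is an electrocyclic ring opening of a cyclobutenone to a vinylketene.

The reactant holds a ring of four carbon atoms. Going round it, C9 is joined by a double bond to C6, C6 by a single bond to C2, C2 by a single bond to C7, and C7 by a single bond back to C9. C9 and C6 are the two alkene carbons, and each bears a methoxy group and no hydrogen. C2 is the one saturated ring carbon: it bears a methoxy group and a hydrogen, and it is a stereocentre with its configuration drawn. C7 is the carbonyl carbon, with its oxygen doubly bonded and C2 and C9 as its two ring neighbours.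

The bond that breaks is C7-C2, the single bond between the carbonyl carbon and the saturated carbon. No bond forms. The other three changes are changes of order. C7-C9 rises to a double bond. C6-C2 rises to a double bond. C9-C6 drops to a single bond.

The product is an open chain. New in it are the ketene unit, where C7 bears its oxygen and a double bond to C9, and the alkene C6-C2, drawn with the methoxy groups of C6 and C2 cis to each other. C9 bears its methoxy group and the alkenyl chain, and no stereocentre remains at C2.

Gas phase, electronic energies, barriers from the reactant at its lowest located minimum; the geometries come from B3LYP-D3(BJ)/def2-SVP. From B3LYP-D3(BJ)/def2-SVP to ωB97M-V/def2-TZVP this step's barrier goes from 23.8 kcal/mol to 29.6 kcal/mol: by +5.8 kcal/mol. For that change the class's median is +3.4 kcal/mol over 578 steps computed alike; eight of ten lie between +2.4 kcal/mol and +4.4 kcal/mol; this step lies over the upper end of that span. For a next step of this class computed alike: add the class's median to the barrier at B3LYP-D3(BJ)/def2-SVP and allow for 1.0 kcal/mol: so near the sum came to the barrier at ωB97M-V/def2-TZVP in eight of ten or more of these steps. This step's own sum, 27.2 kcal/mol, misses its barrier at ωB97M-V/def2-TZVP by 2.4 kcal/mol: more than the allowance.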